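Notes to self on the allyl shift in `C[N:5]([CH2:7][CH:4]=[CH2:8])[C:2](c1ccco1)=[CH2:1]`, which ends as `C/[N:5]=[C:2](/c1ccco1)[CH2:1][CH2:8][CH:4]=[CH2:7]`.

What the drawing shows. N5 carries three carbon groups: a methyl, the allyl chain that starts at C7, and C2. C2 bears the furyl ring and is double-bonded to the terminal methylene C1. In the allyl chain, C7 is the methylene on nitrogen, C4 is the middle carbon, and C8 is the terminal methylene, drawn with a double bond to C4. The furan itself is a five-membered ring and is drawn the same on both sides of the arrow.

Bond bookkeeping from the two drawings. C1-C8 forms, joining the two terminal methylenes. N5-C7 breaks, which frees the allyl chain from nitrogen. C2-N5 rises to a double bond and C1-C2 drops to a single bond. In the allyl part, C7-C4 rises to a double bond and C4-C8 drops to a single bond. The product is then an N-methyl imine with a butenyl chain on C2. Going round C1, C2, N5, C7, C4, C8 and back to C1 gives the loop of reacting atoms; at the transition state they form a ring of six atoms, and the calculation has it as a boat.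

Open questions for the walk along the path. How high is the top? Where on the path does it lie? How do C1-C8 and N5-C7 stand relative to each other at the top? Is there any stop on the way?

Conventions, so I do not mix things up when I reread this: the level is B3LYP-D3(BJ)/def2-SVP in the gas phase and the energies are given in electronic energy, unless something else is named; a barrier is counted from the minimum at the reactant end of the path. Also, bond orders are Wiberg bond orders in the IAO basis and charges are IAO charges.

Start at the reactant end and look at the gap between the two methylene ends and at the bond from nitrogen to the allyl chain: 1% into the stretch of the path in which the bonds change, the electronic energy at B3LYP-D3(BJ)/def2-SVP in the gas phase stands at 16.5 kcal/mol above the minimum at the reactant end of the path; C1-C8 is 2.75 Å long (bond order 0.03), N5-C7 is 1.55 Å long (0.91).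

Next thing to look for is the top of the path. For its place, the transition state comes at 47% of the stretch of the path in which the bonds change. On the character of that saddle point, judged by how far the bond changes have come, the transition state is central. The height comes out as a 37.1 kcal/mol barrier in electronic energy above the minimum at the reactant end of the path at B3LYP-D3(BJ)/def2-SVP in the gas phase. A single point on the same geometry yields a 42.1 kcal/mol barrier in electronic energy above the minimum at the reactant end of the path at ωB97M-V/def2-TZVP//B3LYP-D3(BJ)/def2-SVP in the gas phase.

Now the question of how the pair stands at the top. In the computed structure, at the transition state, N5-C7 is further along than C1-C8. Their midpoints are worth noting as well: N5-C7 is half changed at 42% of the stretch of the path in which the bonds change, and C1-C8 is half changed at 58% of that stretch.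

Is there a stop on the way? In the calculation, the path runs in one stage.

Finally the product side, with the same two distances to check, the one between C1 and C8 and the one between N5 and C7: 75% into the stretch of the path in which the bonds change, the electronic energy at B3LYP-D3(BJ)/def2-SVP in the gas phase stands at 26.7 kcal/mol above the minimum at the reactant end of the path; C1-C8 is 1.99 Å long (bond order 0.73), N5-C7 is 2.39 Å long (0.12).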